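On one side stands `[CH:8]#[N+:3][S-:1]`, a chain of three heavy atoms. C8 carries one hydrogen and is triply bound to N3, N3 carries the formal positive charge, and S1 at the other end carries the formal negative charge. The other molecule, `C[C:9](C)=[CH:4]CC#N`, has its double bond between C4 and C9. C9 bears two methyl groups and no hydrogen. C4 bears one hydrogen and a methylene group, and that methylene group leads on to a cyano group. The cyano group takes part in none of the drawn bond changes.

Drawn as a whole, the step is `[CH:8]#[N+:3][S-:1].C[C:9](C)=[CH:4]CC#N>>C[C:9]1(C)[S:1][N:3]=[CH:8][C@H:4]1CC#N`. As drawn, from left to right, this step is a 1,3-dipolar cycloaddition of a nitrile sulfide to an alkene. Two bonds form, C8-C4 and S1-C9, and each joins an end of the chain to an end of the double bond. C4-C9 drops to a single bond. C8-N3 is drawn triple on the left and double on the right. The product as drawn has a five-membered ring. C9 with its two methyl groups is bound to S1 there, and C4 with its methylene group is bound to C8. What the drawing leaves open is where on the path the transition state lies and how high it stands.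

Two conventions apply from here on. Barriers are counted from the complex of the two partners; unless something else is named they are given in electronic energy, in the gas phase, at B3LYP-D3(BJ)/def2-SVP. The charges are IAO charges and the bond orders are of Wiberg's kind, in the IAO basis.

The pairs to look at are C8 with C4 and S1 with C9: at 25% of the stretch of the path in which the bonds change the electronic energy at B3LYP-D3(BJ)/def2-SVP in the gas phase is 16.3 kcal/mol above the complex of the two partners, with C8-C4 at 2.26 Å (bond order 0.25), S1-C9 at 2.88 Å (0.19).

Where does the transition state lie on this path? The transition state comes at 29% of the stretch of the path in which the bonds change.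

How high does it stand? The climb comes out as a barrier of 16.4 kcal/mol in electronic energy above the complex of the two partners at B3LYP-D3(BJ)/def2-SVP in the gas phase. Beside it stands a barrier of 19.3 kcal/mol in electronic energy above the complex of the two partners at ωB97M-V/def2-TZVP//B3LYP-D3(BJ)/def2-SVP in the gas phase.

How much of the change in bond order have the two forming bonds made at the transition state? The two forming bonds have made 28% of their change in bond order at the transition state, on average: by that measure (under 40% early, over 60% late) it is early; where it lies on the way, in per cent of the stretch, is another measure.

Then the same two bonds, C8-C4 and S1-C9, are the ones to look at again: at 73% of the stretch of the path in which the bonds change the electronic energy at B3LYP-D3(BJ)/def2-SVP in the gas phase is 8.6 kcal/mol below the complex of the two partners, with C8-C4 at 1.58 Å (bond order 0.92), S1-C9 at 2.49 Å (0.68). The point at 73% of that stretch is not the path's end: its energy stands 24.4 kcal/mol above the minimum at the product end of the path. For the step as a whole, the calculation gives a -33.0 kcal/mol reaction energy in electronic energy between the minima at the two ends of the path at B3LYP-D3(BJ)/def2-SVP in the gas phase. B3LYP-D3(BJ)/def2-SVP puts this step's reaction energy too high: on the same geometries ωB97M-V/def2-TZVP gives -42.4 kcal/mol.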